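Notes to self on this ring closure, written so the labels still make sense later.

Both paths start from the same pair: `[N-:3]=[N+:2]=[O:1]` and `c1coc([C:9]#[CH:6])n1`. One partner is a three-atom chain, O1 on N2 on N3, drawn with two double bonds, a positive charge on N2 and a negative charge on N3. The other partner has a triple bond between C9 and C6. C9 bears the five-membered ring with its oxygen and nitrogen, and C6 bears a hydrogen. Both paths join the two ends of the chain to the two ends of the triple bond, and both give a new five-membered ring built from O1, N2, N3, C6 and C9. Two bonds form on each path, and the drawing shows none breaking.

The fork lies in which end goes to which carbon. On the substituted carbon at oxygen path, `[N-:3]=[N+:2]=[O:1].c1coc([C:9]#[CH:6])n1>>c1coc(-[c:9]2[o:1][n:2][n:3][cH:6]2)n1`, the new bonds are O1-C9 and N3-C6, and the ring carbon with the substituent sits next to O1 in the product `c1coc(-c2cnno2)n1`. On the substituted carbon at nitrogen path, `[N-:3]=[N+:2]=[O:1].c1coc([C:9]#[CH:6])n1>>c1coc(-[c:9]2[n:3][n:2][o:1][cH:6]2)n1`, the new bonds are O1-C6 and N3-C9, and that carbon sits next to N3 in the product `c1coc(-[c:9]2[cH:6][o:1][n:2][n:3]2)n1`. Reminder: the labels stay with the atoms across both paths. C9 is always the carbon with the ring, C6 always the carbon with the hydrogen, and O1 and N3 are always the ends of the chain.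

Three things are open. How high is the barrier on each path? How do the two new bonds share the work at each transition state? And how do the two products compare in energy?

A convention for what comes next: the charges are IAO charges and the bond orders are of Wiberg's kind, in the IAO basis, at B3LYP-D3(BJ)/def2-SVP. In both transition states the reacting atoms form a ring of five atoms, and C9 and C6 are the two atoms to watch, each meeting a different partner on each path. What charge do they carry at the saddle point? Take the substituted carbon at oxygen path, where C9 meets O1 and C6 meets N3: it shows 0.00 e on C9 at the transition state of the substituted carbon at oxygen path and -0.16 e on C6. Now swap the partners. The substituted carbon at nitrogen path shows -0.06 e on C9 at the transition state of the substituted carbon at nitrogen path and -0.12 e on C6. How do the two new bonds stand on this second path? N3-C9 and O1-C6 are about equally far along at the transition state of the substituted carbon at nitrogen path.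

On to the heights. For the energies, the setting, unless another is named: electronic energy, ωB97M-V/def2-TZVP//B3LYP-D3(BJ)/def2-SVP, the gas phase, with a barrier measured from the separated molecules. With both saddle points in view, the barrier in electronic energy above the separated molecules at ωB97M-V/def2-TZVP//B3LYP-D3(BJ)/def2-SVP in the gas phase on the substituted carbon at nitrogen path, 28.8 kcal/mol, and that on the substituted carbon at oxygen path, 29.2 kcal/mol, are about the same. Put as a gap, the barrier in electronic energy above the separated molecules at ωB97M-V/def2-TZVP//B3LYP-D3(BJ)/def2-SVP in the gas phase of the substituted carbon at oxygen path and that of the substituted carbon at nitrogen path lie 0.4 kcal/mol apart, which counts as about the same. On the verdict, the substituted carbon at nitrogen path and the substituted carbon at oxygen path lie too close to name a winner. And the two products, the third question? The reaction energy in electronic energy between the separate, relaxed molecules of the two sides at ωB97M-V/def2-TZVP//B3LYP-D3(BJ)/def2-SVP in the gas phase on the substituted carbon at nitrogen path, -47.1 kcal/mol, and that on the substituted carbon at oxygen path, -46.3 kcal/mol, are about the same.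

Where do the two saddle points part ways? One place to look is the balance between the two new bonds, and there the synchronicity at the transition state of the substituted carbon at oxygen path, 0.78, is smaller than that at the transition state of the substituted carbon at nitrogen path, 0.94. Where do the transition states sit along their paths? In the calculation, the transition state is early in both paths. What about the progress of the forming bonds and the charges on the two chain ends? The two paths are about the same in the mean share of their change in bond order that the two forming bonds have made, the charge on O1 and the charge on N3, all at the transition state.

To close, the barriers at the level used for the geometries: the barrier in electronic energy above the separated molecules at B3LYP-D3(BJ)/def2-SVP in the gas phase on the substituted carbon at nitrogen path, 24.0 kcal/mol, and that on the substituted carbon at oxygen path, 23.6 kcal/mol, are about the same.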